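In `C/[C:4](=[CH:8]/[C:5](C(F)(F)F)=[O:9])[O:7][C:1](=O)C1CC1>>C[C:4](/[CH:8]=[C:5](/C(F)(F)F)[O:9][C:1](=O)C1CC1)=[O:7]`, O9-C1 forms. In the same step, O7-C1 breaks. The step drawn here, read from left to right, is a 1,5-shift of an acyl group between the two oxygens of an enol ester of a 1,3-dicarbonyl compound. The reactant, `C/[C:4](=[CH:8]/[C:5](=[O:9])C(F)(F)F)[O:7][C:1](=O)C1CC1`, has a carbon backbone that runs from a methyl group on C4 through C8 and C5 to a trifluoromethyl group on C5. C4 carries the methyl group and O7, and it is joined to C8 by a double bond. C8 carries one hydrogen and is joined to C5 by a single bond. C5 is the ketone carbon, with O9 as its carbonyl oxygen. O7 links C4 to C1, the carbonyl carbon of the ester, and C1 also bears a cyclopropyl group, a three-membered carbon ring. Across the double bond at C4, O7 and C5 stand cis, and the methyl group stands trans to C5. Along the chain, four atoms lie between C1 and O9: O7, C4, C8 and C5. Four further bonds change order as drawn: C8-C4 drops to a single bond, C5-C8 rises to a double bond, C4-O7 rises to a double bond, and O9-C5 drops to a single bond. No bond within the methyl, trifluoromethyl or cyclopropyl group changes. In the product, `C[C:4](=[O:7])/[CH:8]=[C:5](\[O:9][C:1](=O)C1CC1)C(F)(F)F`, the ketone carbonyl stands at the methyl end of the backbone, and the trifluoromethyl end bears the ester oxygen O9, now bonded to C1; C4 and O9 stand cis across the new double bond. Barriers from the reactant at its lowest located minimum, in electronic energy, in the gas phase, on geometries optimised at B3LYP-D3(BJ)/def2-SVP. At M06-2X/def2-TZVP this step's barrier is 19.4 kcal/mol, at ωB97M-V/def2-TZVP 16.9 kcal/mol: a move by -2.5 kcal/mol. That move has a median of -2.1 kcal/mol in its class (160 steps computed alike) and runs from -2.6 kcal/mol to -1.7 kcal/mol in eight of ten: this step lies inside that span. Add the class's median to a barrier at M06-2X/def2-TZVP: in eight of ten or more of these steps the sum lay within 0.5 kcal/mol of the barrier at ωB97M-V/def2-TZVP; on a next step of the class allow for as much. For this step too the sum came within the allowance: 17.3 kcal/mol, 0.4 kcal/mol from its barrier at ωB97M-V/def2-TZVP.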